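Question: for the step `[H]/N=[C:1](\[C:9]#N)[C:3](N)=[CH2:6]>>[H]/N=[C:1]1/[CH2:6][C:3]1(N)[C:9]#N`, how high is the barrier, how long are the changing bonds at the saddle point, and how does a forecast made from the structures alone compare with the calculation?

The forecaster reasoned that this would be a shift of the cyano group to the neighbouring carbon, coupled to the closing of a three-membered ring. It reasoned that the cyano carbon could bridge two centres through its pi system, so that it would sit roughly between its old and its new partner at the transition state. The forecaster thought that the amino group would push electron density toward the methylene end, and that this end would then reach for the imine carbon as the nucleophilic partner. The forecaster judged that the small ring and the lost conjugation should make the product the costlier side. From that it expected a transition state that would look like the product, with the new ring bond expected to be fairly short and the old bond to the cyano carbon expected to be clearly lengthened but not gone. The forecaster argued that three bonds would have to reorganise at once while the ring is built, so that the barrier should be high.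

Now the structures themselves. The reactant is `[H]/N=[C:1](\[C:9]#N)[C:3](N)=[CH2:6]`, an open chain. C1 carries the imine nitrogen and the cyano carbon C9, and it is bonded to C3. C3 carries the amino group and is doubly bonded to the methylene carbon C6. The product is `[H]/N=[C:1]1/[CH2:6][C:3]1(N)[C:9]#N`, a ring of three carbons, C1, C6 and C3. Between the two drawings C1-C6 forms, C3-C9 forms, C1-C9 breaks, and C3-C6 drops to a single bond. The reacting atoms C1, C6, C3 and C9 make up a ring of four atoms at the transition state.

What does the geometry of the saddle point look like? The calculation gives C1-C6 at 1.61 Å and C3-C9 at 2.00 Å and C1-C9 at 1.69 Å at the transition state. Setting the two forming bonds side by side, C1-C6 at the transition state, 1.61 Å, is shorter than C3-C9, 2.00 Å. For the two contacts of the cyano carbon, C3-C9 at the transition state, 2.00 Å, is longer than C1-C9, 1.69 Å.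

How far has each bond changed in this one picture? A word on the quantities: the bond orders are of Wiberg's kind, in the IAO basis and the charges are IAO charges, at B3LYP-D3(BJ)/def2-SVP on the data set's geometries. The calculation finds C1-C6 with a bond order of 0.79 at the transition state and C3-C9 with a bond order of 0.30. The breaking bond appears as C1-C9 with a bond order of 0.61, and the former double bond as C3-C6 with a bond order of 1.03. As shares of the change between reactant and product: C1-C6 has made 78% of its change in bond order, and C3-C9 has made 28% of its change in bond order. For the breaking bond, C1-C9 has made 43% of its change in bond order. On the ring bond and the breaking bond: C1-C6 is further along than C1-C9 at the transition state. Averaged over the three, the three forming and breaking bonds have made 50% of their change in bond order on average at the transition state. The charges at the two ends of the ring bond are given as C1 with a charge of 0.17 e and C6 with a charge of -0.30 e.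

The energies come next, and their convention is this: what follows is electronic energy at B3LYP-D3/TZVP in the gas phase wherever nothing else is named, with each barrier counted from the reactant as the data set optimised it on its own. The RGD1 data set gives the energies, at B3LYP-D3/TZVP; ours, on the set's geometries, are the bond orders and charges, at B3LYP-D3(BJ)/def2-SVP; the set assigned the saddle point to this reaction with a trained classifier, and it reports no path followed from it at a DFT level. For the forward direction the calculation gives a 90.8 kcal/mol barrier in electronic energy at B3LYP-D3/TZVP in the gas phase (above the reactant as the data set optimised it on its own). Between the two sides it gives a reaction energy in electronic energy at B3LYP-D3/TZVP in the gas phase (between the molecules of the two sides, each as the data set optimised it on its own) that comes to 24.1 kcal/mol. For the way back it gives a reverse barrier in electronic energy at B3LYP-D3/TZVP in the gas phase (above the product as the data set optimised it on its own) that comes to 66.7 kcal/mol.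

The verdicts follow item by item. On the new ring bond: the blind forecast of 1.80 Å for C1-C6 at the transition state was 0.19 Å too long. On the bond to the cyano carbon that breaks: the forecast of 2.05 Å for C1-C9 was 0.36 Å too long. On the character of the saddle point: the blind forecast that the transition state would be late does not hold: the transition state is central. On the height of the barrier: the blind forecast of 56.0 kcal/mol for the barrier in electronic energy at B3LYP-D3/TZVP in the gas phase (above the reactant as the data set optimised it on its own) was 34.8 kcal/mol too low.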